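Notes to self, starting from what sits at the reacting atoms as drawn: `C[N-:4][N+:6]#[C:1]c1ccc(F)cc1.N#C[C:8]#[CH:2]>>C[n:4]1[n:6][c:1](-c2ccc(F)cc2)[cH:2][c:8]1C#N`. As drawn, from left to right, this step is a 1,3-dipolar cycloaddition of a nitrile imine to an alkyne.

The left molecule is `C[N-:4][N+:6]#[C:1]c1ccc(F)cc1`. A methyl group sits on N4, which carries the formal negative charge. N6 carries the formal positive charge, with a single bond to N4 and a triple bond to C1. C1 bears a para-fluorophenyl group.

The partner is `N#C[C:8]#[CH:2]`, a terminal alkyne with a triple bond between C2 and C8. C2 carries a hydrogen, and C8 carries the cyano group.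

The right side is one neutral molecule, `C[n:4]1[n:6][c:1](-c2ccc(F)cc2)[cH:2][c:8]1C#N`. It is a pyrazole, a five-membered ring with two adjacent nitrogens. Its ring runs N4, N6, C1, C2, C8 and back to N4.

Two new bonds appear on the product side: C1-C2 forms, and N4-C8 forms. As drawn, nothing breaks, so no bond is gone from the drawing. C1-N6 and C2-C8, triple bonds on the left, are ring bonds on the right. The new N4-C8 bond puts the methyl and cyano groups on neighbouring ring atoms. The new C1-C2 bond puts the carbon bearing the para-fluorophenyl group next to the carbon bearing the hydrogen.

The energies are electronic, in the gas phase; reaction energies are differences between the separate, relaxed molecules of the two sides; the geometries come from B3LYP-D3(BJ)/def2-SVP and stay the same at both levels. From B3LYP/def2-SVP to B3LYP-D3(BJ)/def2-SVP this step's reaction energy goes from -106.8 kcal/mol to -113.5 kcal/mol: a shift of -6.7 kcal/mol. For this class (384 counted steps), the same change of level shifts the reaction energy by -7.7 kcal/mol in the median, by -9.7 kcal/mol to -5.3 kcal/mol in eight of ten; this step, one of those counted, lies inside that span. As to a further step of the class, the class's rule gives its reaction energy at B3LYP-D3(BJ)/def2-SVP as the one at B3LYP/def2-SVP less 7.7 kcal/mol, with a margin of 2.4 kcal/mol, as far as that span reaches from the median; the margin tells how well the one level can stand in for the other in this class, not how accurate either is. This step by the rule: -106.8 kcal/mol less 7.7 kcal/mol comes to -114.5 kcal/mol; the calculation at B3LYP-D3(BJ)/def2-SVP has -113.5 kcal/mol, 1.0 kcal/mol away, inside the margin.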